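Notes to self on the methanol loss from `[H]/[C-:7]=[C:4](\[O:8]C)[NH+:2](C)C`. On seeing the structures, the forecaster thought of a carbanion collapsing next to an ammonium centre. The drawn reactant has a formal negative charge on C7, a formal positive charge on N2, and a methoxy group attached through O8 to C4. The products are `CO` and `C#CN(C)C`. With labels the step reads `[H]/[C-:7]=[C:4](\[O:8]C)[NH+:2](C)C>>C[OH:8].C[N:2](C)[C:4]#[CH:7]`. Reading the drawing: C4-O8 breaks, N2-H2 breaks, and O8-H2 forms. N2, C4, O8 and H2 make up a four-membered ring at the transition state, and C7 lies outside that ring.

The forecaster pictured the lone pair on C7 pushing toward C4 and expelling the methoxy oxygen. It reasoned that the leaving oxygen would pick up negative charge and take H2 from the ammonium nitrogen in the same move. The forecaster argued that the two opposite formal charges would want to cancel, and that two neutral closed-shell products should pull the step along. Loss of an alkoxide from a carbanion was thought to be easy, and the forecaster judged that the ammonium proton should be acidic enough to move at small cost. The only penalty it expected was the awkward four-membered route for the proton. The forecaster concluded that the barrier should be small and that the saddle point should come early. For such a saddle point it expected C4-O8 to be stretched only in part. It also expected O8-H2 to be still long, with H2 expected to sit mainly on N2.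

Now what the optimised structures say, geometry to begin with. The reactant end starts from a C4-O8 distance of 1.40 Å at the reactant end of the path and an N2-H2 distance of 1.03 Å. At the saddle point the proton contact comes out as an O8-H2 distance of 1.44 Å at the transition state. On that distance, the forecast of 1.45 Å for O8-H2 was 0.01 Å too long, which counts as a hit. The leaving-group bond is next, with a C4-O8 distance of 1.94 Å. The forecast of 1.75 Å for C4-O8 was 0.19 Å too short. The bond that still carries the proton shows an N2-H2 distance of 1.13 Å.

The vibration at the saddle point has a single imaginary frequency of 667i cm-1. Within that mode, O8-H2 makes up 71% of the stretching of the three forming and breaking bonds in the imaginary mode, and C4-O8 makes up 8% of the stretching of the three forming and breaking bonds in the imaginary mode.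

Next question for my notes: how high is the climb? Convention for the energies: the level is ωB97M-V/def2-TZVP//B3LYP-D3(BJ)/def2-SVP in the gas phase and the energies are given in electronic energy, unless something else is named; a barrier is counted from the minimum at the reactant end of the path. The calculation finds a barrier of 27.7 kcal/mol in electronic energy above the minimum at the reactant end of the path at ωB97M-V/def2-TZVP//B3LYP-D3(BJ)/def2-SVP in the gas phase. Set against this number, the blind forecast of 10.0 kcal/mol for the barrier in electronic energy above the minimum at the reactant end of the path at ωB97M-V/def2-TZVP//B3LYP-D3(BJ)/def2-SVP in the gas phase was 17.7 kcal/mol too low. The other energy worth keeping is a reaction energy in electronic energy between the minima at the two ends of the path at ωB97M-V/def2-TZVP//B3LYP-D3(BJ)/def2-SVP in the gas phase that comes to -27.1 kcal/mol.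

Last question: how far along is each bond at the saddle point? Definitions: charges are IAO charges and bond orders are Wiberg bond orders in the IAO basis, at B3LYP-D3(BJ)/def2-SVP. For the leaving group, C4-O8 stands at 62% of its change in bond order at the transition state. For the two bonds to the proton, O8-H2 stands at 30% of its change in bond order, and N2-H2 stands at 32% of its change in bond order. In the computed bond orders, the bond order of C4-O8 at the transition state, 0.35, is smaller than that of N2-H2, 0.60. The oxygen charge goes with this: the reactant has -0.40 e on O8 at the reactant end of the path, and the saddle point has -0.59 e on O8 at the transition state. As for sequence, along the path O8-H2 lags behind C4-O8, and along the path the bonds change in one stage. Averaging gives the overall measure: on average the three forming and breaking bonds stand at 42% of their change in bond order at the transition state. Regarding where the saddle point sits, the blind forecast that the transition state would be early does not hold: the saddle point is central.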